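The cyclopentyl member: `C[C@@H:6]1[C:2](=O)[CH:3]=[C:9]1C1CCCC1>>C/[CH:6]=[C:9](/C1CCCC1)[CH:3]=[C:2]=O`

The pentafluorophenyl member: `C[C@@H:6]1[C:2](=O)[CH:3]=[C:9]1c1c(F)c(F)c(F)c(F)c1F>>C/[CH:6]=[C:9](/c1c(F)c(F)c(F)c(F)c1F)[CH:3]=[C:2]=O`

As drawn, from left to right, either reaction is an electrocyclic ring opening of a cyclobutenone to a vinylketene.

One change separates the two structures: the group on C9 is a cyclopentyl group in the cyclopentyl member and a pentafluorophenyl group in the pentafluorophenyl member. Cyclopentyl is a saturated carbon ring of five atoms, joined through one of them. Pentafluorophenyl is a benzene ring with fluorine on five of its carbons, joined through the sixth. Each reactant holds a four-membered carbon ring with a ketone in it and one ring double bond. Reading round the ring by label: C2 is the carbonyl carbon, C3 carries one hydrogen and is double-bonded to C9, C9 carries the varied group, and C6 carries a methyl group and one hydrogen, is a stereocentre and closes back onto C2.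

The one bond that breaks is C2-C6, and the ring opens there. No new bond forms between atoms that were apart. C9-C6 rises to a double bond, C3-C9 drops to a single bond, and C2-C3 rises to a double bond. The varied group sits on neither end of the breaking bond: C9 is next to C6, which loses its bond to C2, and both ring bonds of C9 change order. Each product is an open chain, a vinylketene: the ketene end is C3, C2 and the oxygen, and the alkene end is C6, still with its methyl group, and C9, still with the varied group.

The numbers compared are electronic energies in the gas phase; a barrier means, for both members, the height above the reactant at its lowest located minimum; no lower barrier is named where the two lie within 1.0 kcal/mol; the geometries come from B3LYP-D3(BJ)/def2-SVP for both levels.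

The cyclopentyl member comes to a barrier of 31.7 kcal/mol at M06-2X/def2-TZVP, the pentafluorophenyl member to one of 32.8 kcal/mol: the two lie 1.1 kcal/mol apart, and the cyclopentyl member has the lower barrier.

For the cyclopentyl member the barrier at ωB97M-V/def2-TZVP is 32.5 kcal/mol, for the pentafluorophenyl member it is 33.7 kcal/mol, a gap of 1.2 kcal/mol with the cyclopentyl member as the lower.

The change from M06-2X/def2-TZVP to ωB97M-V/def2-TZVP moves the cyclopentyl member's barrier by +0.8 kcal/mol and the pentafluorophenyl member's by +0.9 kcal/mol: the gap (the pentafluorophenyl member's barrier less the cyclopentyl member's) goes from +1.1 kcal/mol to +1.2 kcal/mol and so moves by 0.1 kcal/mol.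

Over 350 counted pairs, made of 307 reactions of this class, the sizes of the moves have these medians: 0.8 kcal/mol for a barrier, 0.2 kcal/mol for a gap; for eight of ten gaps the move is 0.4 kcal/mol or less; 223 of the pairs have a gap that is called at M06-2X/def2-TZVP: at ωB97M-V/def2-TZVP the order is kept in 205 of these, turned round in none and too close to call in 18; the count takes in this pair too.

Turning to a further pair of the class, the gap at ωB97M-V/def2-TZVP is estimated as the gap at M06-2X/def2-TZVP, plus or minus 0.4 kcal/mol in eight cases of ten; the barriers themselves move at least twice as far: 0.8 kcal/mol in the median against 0.2 kcal/mol; none of these numbers says how accurate either level is.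

Here the gap moves by 0.1 kcal/mol, which is within the allowance of 0.4 kcal/mol; the pair's order holds: the cyclopentyl member has the lower barrier at M06-2X/def2-TZVP and at ωB97M-V/def2-TZVP.

How often such an estimate holds was counted on some computed cases of the class; for further cases it may hold less often.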